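On the board we have `CO[c:6]1[cH:2][cH:7]o[cH:9]1.CCC(=O)/[CH:8]=[CH:5]\C>>CCC(=O)[C@@H:8]1[C@H:7]2O[C@H:9]([C:6](OC)=[CH:2]2)[C@@H:5]1C`. Let us read off the groups around the reacting atoms. The five-membered ring holds one oxygen, flanked by C7 and C9, and these are the two ring carbons that take up new bonds. A methoxy group sits on C6, directly next to C9, while C2, next to C7, carries a hydrogen. In the open-chain molecule, the double bond C8-C5 carries a propanoyl group on C8 and a methyl group on C5.

Two new bonds are drawn: C7-C8 forms, and C9-C5 forms. In the product, the ring oxygen bridges C7 and C9. C2-C6 rises to a double bond. C7-C2 drops to a single bond, C6-C9 drops to a single bond, and in the other molecule C8-C5 drops to a single bond. As drawn, from left to right, this step is a Diels-Alder reaction.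

At the saddle point the reacting atoms form a ring of six atoms, in the endo arrangement. The saddle point and the minima on both sides are optimised at B3LYP-D3(BJ)/def2-SVP, and every other level here is a single point on those structures. What barrier does the step carry? What do the single points give? How far does each stand from the geometry's own level?

What follows is electronic energy at B3LYP-D3(BJ)/def2-SVP in the gas phase, with each barrier counted from the separated molecules, wherever nothing else is named. For the optimised structures themselves, the calculation gives a barrier of 7.6 kcal/mol at B3LYP-D3(BJ)/def2-SVP in the gas phase, in electronic energy, above the separated molecules. The first single point gives a barrier of 7.4 kcal/mol at B3LYP-D3(BJ)/6-31G(d)//B3LYP-D3(BJ)/def2-SVP in the gas phase, in electronic energy, above the separated molecules. The second single point comes to a barrier of 11.9 kcal/mol at B3LYP-D3(BJ)/def2-TZVP//B3LYP-D3(BJ)/def2-SVP in the gas phase, in electronic energy, above the separated molecules.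

Now we turn to the two sides of the arrow, taking the levels in that same order. What separates the relaxed molecules from the bridged product? The optimised structures carry a -12.8 kcal/mol reaction energy at B3LYP-D3(BJ)/def2-SVP in the gas phase, in electronic energy, between the separate, relaxed molecules of the two sides. The first single point has a -14.8 kcal/mol reaction energy at B3LYP-D3(BJ)/6-31G(d)//B3LYP-D3(BJ)/def2-SVP in the gas phase, in electronic energy, between the separate, relaxed molecules of the two sides. The second has a -8.2 kcal/mol reaction energy at B3LYP-D3(BJ)/def2-TZVP//B3LYP-D3(BJ)/def2-SVP in the gas phase, in electronic energy, between the separate, relaxed molecules of the two sides.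

Back to the barrier, then, and to the distance of each single point from the geometry's own level. Set against B3LYP-D3(BJ)/def2-SVP, B3LYP-D3(BJ)/6-31G(d)//B3LYP-D3(BJ)/def2-SVP moves the barrier, counted from the separated molecules, by 0.2 kcal/mol: the two values count as about the same; both barriers are in electronic energy in the gas phase. And the other single point? Set against B3LYP-D3(BJ)/def2-SVP, B3LYP-D3(BJ)/def2-TZVP//B3LYP-D3(BJ)/def2-SVP raises the barrier, counted from the separated molecules, by 4.3 kcal/mol; both barriers are in electronic energy in the gas phase. Outside that comparison, for steps of this kind the more reliable ωB97M-V/def2-TZVP puts the reaction energy about 10 kcal/mol lower than B3LYP-D3(BJ)/def2-TZVP does, which would make it about -18 kcal/mol for this step. ωB97M-V/def2-TZVP also gives this step a barrier of 13.2 kcal/mol.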